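How far along its path does the saddle point of this reaction lie, and does the step go with others of its kind?

Let us begin with the groups that the drawing shows, reading the reaction as `[Cl:1][C:3][Cl:2].CC[C:5]#[CH:4]>>CC[C:5]1=[CH:4][C@:3]1([Cl:1])[Cl:2]`. The left-hand side holds two molecules. One is `[Cl:1][C:3][Cl:2]`: its carbon C3 carries two chlorine atoms, Cl1 and Cl2, and those two bonds are all the bonds that C3 has. The other is `CC[C:5]#[CH:4]`, a terminal alkyne whose triple bond joins C4 and C5. C4 stands at the end of the chain and carries one hydrogen atom. C5 carries an ethyl group, so its neighbour on that side is the methylene of the ethyl group, and a methyl group closes the chain. The two alkyne carbons therefore bear different groups: a hydrogen atom on one, a two-carbon chain on the other. The right-hand side holds one molecule, `CC[C:5]1=[CH:4][C@:3]1([Cl:1])[Cl:2]`.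

The step drawn here, read from left to right, is an addition of a singlet carbene to an alkyne (a cyclopropene forms).

Now the account of the step, atom by atom. Two bonds form, C3-C4 and C3-C5, and each is a new bond from the carbene carbon to an alkyne carbon. The new bonds go to different carbons: C3-C4 ends on the carbon that bears hydrogen, and C3-C5 ends on the carbon that bears the ethyl group. C3 is now joined to both C4 and C5, which are joined to each other, so a ring closes. The drawn product holds a three-membered ring. C4-C5 is drawn as a triple bond on the left and as a double bond on the right. Nothing is drawn as breaking. Cl1 and Cl2 stay on C3, which now holds four bonds: two to chlorine and two to ring carbons. C4 keeps its hydrogen atom and C5 keeps its ethyl group, so each of the three ring carbons carries in the product what it carried in its reactant. Those are the structures at the two ends. What remains is the place of the saddle point between them, on the path followed from it down to both ends.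

Counted from the complex of the two partners, the energies are electronic, at B3LYP-D3(BJ)/def2-SVP in the gas phase; how far a bond has come is measured by the share made of its change in Wiberg bond order from end to end of the path. 3.3 kcal/mol is the barrier, -67.3 kcal/mol the reaction energy. The saddle point in numbers: C3-C4 2.55 Å (bond order 0.29) and C3-C5 2.13 Å (bond order 0.30). The 45 steps of its class, computed alike, have a median of 26% for how far the two forming bonds have come at the saddle point, and eight of ten lie between 18% and 31%; here it is 26% on the mean: this step lies inside that span. Up to a reaction energy of -66.8 kcal/mol, their median, these steps make up the more downhill half, with saddle points at a median of 26%; the other half at 24%: in this class the two halves do not part clearly; this step is of the more downhill half. From class to class: of the 87 classes computed alike, the third whose median reaction energies are the most downhill (-107.9 kcal/mol to -31.5 kcal/mol) has its classes' saddle points at a median of 27%, the middle third 39%, the third at the uphill end (-9.5 kcal/mol to +39.7 kcal/mol) 51%; this step's class, at -66.8 kcal/mol, is of the first third; for related steps textbooks know this direction, the more downhill the earlier the saddle point, as the Hammond postulate.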